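`[H]/N=[C:6](\[O:1]C)[C:9](C)=[CH2:4]`

A: Start with the ring of reacting atoms at the saddle point: O1, C6, C9 and C4, a ring of four atoms. The reactant is `[H]/N=[C:6](\[O:1]C)[C:9](C)=[CH2:4]`. The methoxy oxygen O1 is bonded to the imidate carbon C6. C6 carries C9, and C9 is doubly bonded to the methylene end C4.

B: And the product?

A: `C[O:1][CH2:4][C:9](C)=[C:6]=N`. The methoxy group has moved across the three-carbon unit. C4-O1 forms. O1-C6 breaks. C4-C9 drops to a single bond. C9-C6 rises to a double bond, so C6 ends up doubly bonded on both sides, to C9 and to nitrogen.

B: One bond made, one broken, two changed in order, all within those four atoms. Where were the geometries found?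

A: The saddle point and the minima on both sides of it were optimised at B3LYP-D3(BJ)/def2-SVP in the gas phase. The two other levels are single points on those structures.

B: Then the questions are open. How high is the climb from the reactant minimum? By how much does the number differ once the level is changed? State your convention before any energy.

A: Here it is: what follows is electronic energy at B3LYP-D3(BJ)/def2-SVP in the gas phase wherever nothing else is named, with each barrier counted from the minimum at the reactant end of the path.

B: Shifts before barriers, please, one level at a time.

A: For the first of the two, going from B3LYP-D3(BJ)/def2-SVP to M06-2X/def2-TZVP//B3LYP-D3(BJ)/def2-SVP, in electronic energy in the gas phase, raises the barrier, counted from the minimum at the reactant end of the path, by 6.4 kcal/mol.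

B: And the second?

A: There, going from B3LYP-D3(BJ)/def2-SVP to ωB97M-V/def2-TZVP//B3LYP-D3(BJ)/def2-SVP, in electronic energy in the gas phase, raises the barrier, counted from the minimum at the reactant end of the path, by 3.1 kcal/mol.

B: Now the barriers themselves, in the same order of levels, beginning with the level of the geometries.

A: For the methoxy shift the calculation finds a 73.0 kcal/mol barrier in electronic energy above the minimum at the reactant end of the path at B3LYP-D3(BJ)/def2-SVP in the gas phase.

B: Next level.

A: The single points on the same structures yield a 79.4 kcal/mol barrier in electronic energy above the minimum at the reactant end of the path at M06-2X/def2-TZVP//B3LYP-D3(BJ)/def2-SVP in the gas phase.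

B: And the remaining one?

A: The computed value there is a 76.2 kcal/mol barrier in electronic energy above the minimum at the reactant end of the path at ωB97M-V/def2-TZVP//B3LYP-D3(BJ)/def2-SVP in the gas phase.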